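The bonds to be made in `C/[N+:6]([CH2-:3])=[CH:7]\[C:4](C)=O.CO[C:2]#[C:8]C>>CO[C:2]1=[C:8](C)[CH2:3][N:6](C)[C@H:7]1[C:4](C)=O` are C7-C2 and C3-C8, and no bond is drawn as broken outright. As drawn, from left to right, this step is a 1,3-dipolar cycloaddition of an azomethine ylide to an alkyne. The ylide is a chain of C3, N6 and C7. C3 is a methylene end with a formal negative charge. N6 has a formal positive charge and carries a methyl group; it is joined to C3 by a single bond and to C7 by a double bond. C7 bears one hydrogen and an acetyl group, attached through the carbonyl carbon C4. The alkyne is unsymmetrical: C2 carries a methoxy group, C8 carries a methyl group, and the two are joined by a triple bond. As drawn, C7 bonds to the methoxy-bearing carbon and C3 to the methyl-bearing carbon. The product has a new five-membered ring that contains one nitrogen. C2-C8 is a double bond in that ring, N6 is a neutral amine nitrogen, C3 is a ring methylene, and C7 is a stereocentre bearing its hydrogen and acetyl group. In this class two molecules meet at the saddle point; level, geometries and harmonic frequencies: B3LYP-D3(BJ)/def2-SVP, gas phase; both barriers count from the separated molecules. A barrier with zero-point energy is the electronic barrier plus the change in the energy that vibrations retain at absolute zero. A barrier of 3.7 kcal/mol with zero-point energy stands beside this step's electronic barrier of 2.6 kcal/mol: the correction is +1.1 kcal/mol. 209 of this class's steps give a median correction of +1.2 kcal/mol; their middle four fifths span +0.7 kcal/mol to +1.6 kcal/mol; the step told here lies inside that range. For a further step of the class: its electronic barrier plus 1.2 kcal/mol, margin 0.5 kcal/mol: enough in at least four of five counted steps. For this step the sum is 3.8 kcal/mol, the computed barrier 3.7 kcal/mol: a gap of 0.1 kcal/mol, inside the margin.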